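The ring of atoms in which the bonds change comes from the reaction `CC(C)/[CH:2]=[S+:5]/[O-:6].FC(F)[C:7]#[CH:8]>>CC(C)[C@H:2]1[S:5][O:6][CH:8]=[C:7]1C(F)F`: at the transition state the reacting atoms form a ring of five, running C2, S5, O6, C8, C7 and back to C2. Three of these atoms come from `CC(C)/[CH:2]=[S+:5]/[O-:6]`, a chain of carbon, sulfur and oxygen. C2 carries an isopropyl group and one hydrogen and is drawn with a double bond to S5. S5 bears a formal positive charge, and O6, its single-bonded neighbour, bears a formal negative charge. The other two atoms come from `[CH:8]#[C:7]C(F)F`, whose triple bond joins C7 and C8. C7 carries the difluoromethyl group, and C8 is the terminal carbon with its one hydrogen. Setting the two sides of the drawing against each other gives the changes. C2 ends up joined to the substituted carbon C7, so C2-C7 is a new bond. O6 ends up joined to the terminal carbon C8, so O6-C8 is a new bond. Two bonds thus form, both in the same step. C2-S5 drops to a single bond, and C7-C8 drops to a double bond. S5-O6 is drawn as a single bond on both sides. The product `CC(C)[C@H:2]1[S:5][O:6][CH:8]=[C:7]1C(F)F` is a neutral five-membered ring with sulfur and oxygen as neighbours, and the formal charges of the drawing are gone. The isopropyl group on C2 and the difluoromethyl group on C7 stand on adjacent ring carbons, and C2 is a stereocentre as drawn. No atom is lost and no hydrogen moves: the product holds every atom of both partners, so the step is a pure addition. How high is the barrier to this ring closure? Energies are electronic, at B3LYP-D3(BJ)/def2-SVP; the barrier is counted from the complex of the two partners; each number in a solvent rests on single points at the gas-phase geometries and is set against the gas phase; 0.5 kcal/mol or less counts as about the same. The calculation finds for this step a barrier of 15.9 kcal/mol in the gas phase. Acetonitrile raises the barrier by 0.2 kcal/mol in the conductor-like model and lowers it by 0.3 kcal/mol in SMD: both count as about the same as in the gas phase. Toluene raises the barrier by 0.1 kcal/mol in the conductor-like model and leaves it unchanged to the tenth of a kcal/mol in SMD: both count as about the same as in the gas phase. Between the two solvents in the conductor-like model the barrier differs by 0.1 kcal/mol, which counts as about the same. By charge is meant the IAO charge. The labelled atoms are, as drawn, C2, S5 and O6 of the carbon, sulfur and oxygen chain and C7 and C8 of the triple bond; at them C2-C7 and O6-C8 form, C2-S5 drops to a single bond and C7-C8 drops to a double bond. Signs aside, the labelled atoms bear 0.39 e less charge at the transition state than at the reactant end of the path. Of every 100 steps computed alike whose labelled atoms bear over 0.10 e less charge, signs aside, at the transition state, acetonitrile in the conductor-like model lowers the barrier in 31, leaves it about the same in 38 and raises it in 31: this step is one of the 38 with about the same barrier; in SMD acetonitrile leaves this step's barrier about the same. A basis as small as def2-SVP describes oxidised sulfur poorly. This step's gas-phase barrier is better taken from ωB97M-V/def2-TZVP, which on the same geometries gives 23.5 kcal/mol.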